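The ring in which the bonds change has four atoms at the saddle point of this step: `[H]/N=[C:9]1/CC(=O)[CH:1](C)[O:8]1>>[H]/N=[CH:9]/CC(=O)[C:1](C)=[O:8]`. The steps classed with this one are steps that start from one molecule, taken from two public data sets and computed anew; they share one pattern of bonds with it: a carbon-hydrogen bond forms, a carbon-hydrogen bond breaks, a carbon-oxygen bond breaks and a carbon-oxygen single bond becomes a double bond. In the steps of one class the same bonds change and the same ones share an atom; the members have at most 9 non-hydrogen atoms. The reactant is a neutral molecule built on a five-membered ring of O8, C1, a ketone carbon, a methylene carbon and C9. O8, the ring's one oxygen, links C1 to C9. C1 bears a methyl group and H1, and its fourth bond goes to the ketone carbon. C9 is bonded to the methylene carbon and carries a double bond to a nitrogen outside the ring, and that nitrogen bears one hydrogen. Two bonds break: C1-H1 and C9-O8. Loss of C9-O8 opens the ring. C9-H1 forms, and C1-O8 rises to a double bond. The product is an open chain with no ring. New in it are a carbonyl group at C1, with O8 as its oxygen, directly beside the ketone carbon, and an imine carbon at the end of the chain, C9, which now bears the former H1. The two barriers are taken from the minimum at the reactant end of the path; one level serves throughout, B3LYP-D3(BJ)/def2-SVP in the gas phase, for geometries and harmonic frequencies too; in this class one molecule passes through the saddle point. To the electronic barrier is added the change in zero-point energy, the energy that a molecule's vibrations keep even at absolute zero. This step's barrier: 85.1 kcal/mol in electronic energy, 79.1 kcal/mol with zero-point energy; the correction is -6.0 kcal/mol. Counted over 63 of the class's steps, the correction has a median of -4.3 kcal/mol; the middle four fifths reach from -5.5 kcal/mol to -3.4 kcal/mol; the step told here lies under that range. Taking 4.3 kcal/mol off the electronic barrier of each of these steps gave the one with zero-point energy to within 1.2 kcal/mol in at least four cases in five: the margin to keep. 85.1 kcal/mol less 4.3 kcal/mol leaves 80.8 kcal/mol; computed: 79.1 kcal/mol; the gap, 1.7 kcal/mol, lies outside the margin.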